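In `CC(C)(C)/[N:5]=[CH:4]/[CH:7]=[CH:6]\[O:1][C:8](C)=O>>CC(C)(C)[N:5]([C:8](C)=O)/[CH:4]=[CH:7]\[CH:6]=[O:1]` the bond to be made is N5-C8 and the bond to be broken is O1-C8. The reactant, `C[C:8](=O)[O:1]/[CH:6]=[CH:7]\[CH:4]=[N:5]\C(C)(C)C`, is an open chain that runs O1, C6, C7, C4, N5. O1 is an ester oxygen: it is joined to C6 on one side and to the carbonyl carbon C8 of an acetyl group on the other. C6 carries one hydrogen and is doubly bonded to C7, which also carries one hydrogen. C7 is joined to C4, which carries one hydrogen and is doubly bonded to N5, and N5 bears a tert-butyl group. The reactant is thus an enol acetate and an imine in one chain, drawn with O1 and C4 cis across the double bond between C6 and C7. The product, `C[C:8](=O)[N:5](/[CH:4]=[CH:7]\[CH:6]=[O:1])C(C)(C)C`, has the same chain of atoms, and its nitrogen N5 is bonded to three carbons: the central carbon of the tert-butyl group, C4 and C8. It is an amide nitrogen on a carbon-carbon double bond, and the far end of the chain is an aldehyde, drawn with N5 and C6 cis across the double bond between C4 and C7.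

As drawn, from left to right, this step is a 1,5-shift of an acyl group from oxygen to nitrogen.

The acetyl group moves as a unit: C8 has its methyl group and its carbonyl oxygen on both sides of the arrow, and its partner changes from O1 to N5. The bonds of the chain between these two atoms are redrawn in the same step. C4-C7 rises to a double bond. C7-C6 drops to a single bond. N5-C4 drops to a single bond. C6-O1 rises to a double bond. At the reacting atoms, N5 bears the tert-butyl group, joined through a carbon that carries three methyl groups. C8 bears the methyl group and the carbonyl oxygen. C4, C6 and C7 each bear one hydrogen and no other substituent. O1 is bonded to C6 and C8 in the reactant and to C6 alone in the product.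

Counted from the minimum at the reactant end of the path, the energies are electronic, at B3LYP-D3(BJ)/def2-SVP in the gas phase; how far a bond has come is measured by the share made of its change in Wiberg bond order from end to end of the path. This step's barrier is 7.6 kcal/mol and its reaction energy -8.3 kcal/mol. The saddle point in numbers: N5-C8 1.84 Å (bond order 0.50) and O1-C8 1.62 Å (bond order 0.61). The 35 steps of its class, computed alike, have a median of 37% for how far the two forming and breaking bonds have come at the saddle point, and eight of ten lie between 31% and 41%; here it is 41% on the mean: this step lies at the upper edge of that span, within a point of its end. Halved at the median of their reaction energies, -6.4 kcal/mol, these steps show a median of 35% at the saddle points of the more downhill half and of 37% in the other half: in this class the bonds have come less far at the saddle points of the more downhill steps; this step is of the more downhill half. Three classes computed alike, in the order of their median reaction energies, each with that median and with the median of how far the bonds have come at its saddle points: a [4+2] cycloaddition of an alpha-oxoketene with an alkyne to a 4H-pyran-4-one, 292 steps: -58.4 kcal/mol, 24%; a Claisen-type [3,3]-sigmatropic rearrangement of an allyl vinyl or allyl aryl ether, sulfide or amine, 2,211 steps: -16.3 kcal/mol, 44%; this step's class, 35 steps: -6.4 kcal/mol, 37%. A next step of this step's class has 6 points to allow for around the class's median: eight of ten or more of its steps keep within that; less far the more downhill that next step is.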